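I begin with what the forecaster could see, and what it could not. It had the structures, the bonds that change, the level, the medium. It had no number from any calculation: no energy, no length, no bond order. I take the same view and start from the drawing.

The step as drawn is `Clc1cccc(/[CH:5]=[CH:9]/[CH2:1][B:7](Cl)Cl)c1>>Clc1cccc([C@H:5]([B:7](Cl)Cl)[CH:9]=[CH2:1])c1`.

As drawn, from left to right, this step is a 1,3-borotropic shift of an allylboron compound.

I read the drawing atom by atom. On the left, B7 carries two chlorines and sits on the methylene end, C1. C9 links C1 to C5. C5 carries the aryl ring, which has its chlorine in the meta position. On the right, B7 sits on C5, and C5 now bears boron, the ring and a vinyl group. So B7-C5 forms. B7-C1 breaks. C1-C9 rises to a double bond. C9-C5 drops to a single bond.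

Now the forecaster's reasoning. The forecaster reasoned that the empty p orbital on boron would reach across the allyl pi system. It pictured boron bridging C1 and C5 roughly symmetrically. The forecaster expected B7-C1 to stretch and B7-C5 to come out similar but slightly longer. The forecaster argued that the two chlorines would feed lone-pair density into boron and weaken its grip on the pi system. That should make the climb harder. The forecaster thought that the aryl ring on C5 could help from the other side by extending the allyl pi system at the transition state. From these two pulls the forecaster inferred one figure for the barrier. The forecaster judged that the product should be somewhat less stable than the reactant. That should shift the transition state toward the product side. The forecaster reasoned that the symmetry of the shift would keep it central all the same.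

Now the calculation. Before any energy I fix the convention: unless the sentence names something else, read every energy as electronic energy at ωB97M-V/def2-TZVP on geometries from B3LYP-D3(BJ)/def2-SVP in the gas phase and every barrier as measured from the reactant at its lowest located minimum.

How high is the climb? For this step the calculation arrives at a barrier that comes to 22.5 kcal/mol in electronic energy above the reactant at its lowest located minimum at ωB97M-V/def2-TZVP//B3LYP-D3(BJ)/def2-SVP in the gas phase.

The blind forecast of 22.0 kcal/mol for the barrier in electronic energy above the reactant at its lowest located minimum at ωB97M-V/def2-TZVP//B3LYP-D3(BJ)/def2-SVP in the gas phase turned out 0.5 kcal/mol too low, which counts as a hit.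

The two ends of the step come next, and here I find a 4.4 kcal/mol reaction energy in electronic energy between the reactant and the product, each at its lowest located minimum at ωB97M-V/def2-TZVP//B3LYP-D3(BJ)/def2-SVP in the gas phase.

Now the saddle point itself. It has a single imaginary frequency of 361i cm-1. In that motion, B7-C5 makes up 32% of the stretching of the two forming and breaking bonds in the imaginary mode, and B7-C1 makes up 68% of the stretching of the two forming and breaking bonds in the imaginary mode.

I take the forming bond now. It finishes as B7-C5 at 1.58 Å at the product end of the path. The optimised saddle point has B7-C5 at 1.76 Å at the transition state.

The forecast of 2.12 Å for B7-C5 turned out 0.36 Å too long.

I move to the breaking bond. It starts as B7-C1 at 1.57 Å at the reactant end of the path. The saddle point has B7-C1 at 1.90 Å at the transition state.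

The forecast of 2.05 Å for B7-C1 turned out 0.15 Å too long, which counts as a hit.

Lengths are one measure, and bond orders are another. Bond orders are Wiberg bond orders in the IAO basis and charges are IAO charges, at B3LYP-D3(BJ)/def2-SVP. At the saddle point I read B7-C5 with a bond order of 0.63 at the transition state and B7-C1 with a bond order of 0.52. The allyl framework carries C1-C9 with a bond order of 1.35 and C9-C5 with a bond order of 1.16.

I check the charges next, each atom at both points. Boron has B7 with a charge of 0.19 e at the reactant end of the path, then B7 with a charge of 0.14 e at the transition state. The carbon losing boron has C1 with a charge of -0.40 e at the reactant end of the path, then C1 with a charge of -0.30 e at the transition state. The carbon receiving boron has C5 with a charge of -0.14 e at the reactant end of the path, then C5 with a charge of -0.19 e at the transition state.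

One question remains: where on the path does the saddle point stand? B7-C5 stands at 66% of its change in bond order, and B7-C1 stands at 49% of its change in bond order. The two forming and breaking bonds have made 57% of their change in bond order on average. The same structure carries a synchronicity of 0.85 at the transition state. B7-C5 is further along than B7-C1 at the transition state. Along the path the bonds change in one stage.

The blind forecast that the transition state would be central holds: the transition state is central.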